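`O[CH:5]=[CH2:7].[H]/N=C(/N)[CH:2]=O`

The bonds change in a ring of four atoms: C2, H2, C5 and C7. In each of the four reactions a formyl compound lends its formyl carbon C2 and the hydrogen H2 on it, and ethenol, `O[CH:5]=[CH2:7]`, lends the two carbons of its double bond. C5 is the carbon that bears the hydroxyl group, and C7 is the methylene carbon. Between reactants and product, C2-H2 breaks. C7-C2 forms, and C5-H2 forms. C5-C7 drops to a single bond. The formyl group has thus been added to the alkene: the acyl carbon goes to the methylene carbon, the hydrogen to the carbon next to oxygen. The product is one molecule, a carbonyl compound with a hydroxyethyl chain on C2, as the carbamimidoyl member shows in full: `O[CH:5]=[CH2:7].[H]/N=C(/N)[CH:2]=O>>[H]/N=C(/N)[C:2](=O)[CH2:7][CH2:5]O`.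

What varies is the group on C2, the third substituent of the formyl carbon beside its oxygen and H2. It sits directly on a ring atom, on the very carbon that gives up the hydrogen and takes up the new carbon-carbon bond. Ethenol is the same throughout. In `[H]/N=C(/N)[CH:2]=O` the atom bonded to C2 is an imine carbon that also carries an amino group. In `[H]/N=C\[CH:2]=O` it is again an imine carbon, now with a hydrogen in place of the amino group. In `NN[CH:2]=O` it is a nitrogen, the inner one of a hydrazine unit. In `CC[CH:2]=O` it is a saturated methylene carbon. As drawn, the members fall into groups by this atom: two with a doubly bonded carbon next to C2, one with a nitrogen that has a lone pair next to C2, one with a plain alkyl chain. Three members attach through carbon and one through nitrogen.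

How high is the barrier of such a four-membered ring, and what does the neighbour of C2 do to it? For all that follows, energies are given in electronic energy at B3LYP-D3/TZVP in the gas phase, unless something else is named, and a barrier is counted from the separate reactants, each as the data set optimised it on its own. The energies are the RGD1 data set's own, at B3LYP-D3/TZVP; the set assigned each saddle point to its reaction with a trained classifier and reports no path followed from any of them at a DFT level; bond orders and charges are ours, at B3LYP-D3(BJ)/def2-SVP on the data set's geometries. The four members stand, in rising order of the barrier in electronic energy at B3LYP-D3/TZVP in the gas phase (above the separate reactants, each as the data set optimised it on its own): the iminomethyl (cis) member, 41.8 kcal/mol; the carbamimidoyl member, 45.6 kcal/mol; the ethyl member, 48.5 kcal/mol; the hydrazinyl member, 64.2 kcal/mol. The spread comes out as a range of 22.4 kcal/mol between the smallest and the largest value of the barrier in electronic energy at B3LYP-D3/TZVP in the gas phase (above the separate reactants, each as the data set optimised it on its own) in the series.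

Which other quantity changes from member to member? The reaction energy is the first candidate. The calculation gives a reaction energy for the iminomethyl (cis) member of -28.2 kcal/mol in electronic energy at B3LYP-D3/TZVP in the gas phase (between the molecules of the two sides, each as the data set optimised it on its own). For the second imine-bearing aldehyde it is a reaction energy for the carbamimidoyl member of -27.4 kcal/mol in electronic energy at B3LYP-D3/TZVP in the gas phase (between the molecules of the two sides, each as the data set optimised it on its own). The alkyl case has a reaction energy for the ethyl member of -27.5 kcal/mol in electronic energy at B3LYP-D3/TZVP in the gas phase (between the molecules of the two sides, each as the data set optimised it on its own). The member attached through nitrogen has a reaction energy for the hydrazinyl member of -27.0 kcal/mol in electronic energy at B3LYP-D3/TZVP in the gas phase (between the molecules of the two sides, each as the data set optimised it on its own).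

The next thing to ask about is the saddle point itself. Here by bond order is meant the Wiberg bond order in the IAO basis, at B3LYP-D3(BJ)/def2-SVP on the data set's geometries. On its place between the two sides, the transition state is central in all four members. How evenly do the bonds of the ring share in the change? In the carbamimidoyl member, C7-C2 has made 80% of its change in bond order at the transition state of the carbamimidoyl member, while C5-H2 has made 20% of its change in bond order and C2-H2 has made 28% of its change in bond order. The hydrazinyl member can be set beside it: C7-C2 has made 82% of its change in bond order at the transition state of the hydrazinyl member, C5-H2 has made 21% of its change in bond order, and C2-H2 has made 27% of its change in bond order. For the iminomethyl (cis) member, C7-C2 has made 75% of its change in bond order at the transition state of the iminomethyl (cis) member, and C2-H2 has made 33% of its change in bond order. For the ethyl member, C7-C2 has made 75% of its change in bond order at the transition state of the ethyl member, and C2-H2 has made 30% of its change in bond order. Between the two new bonds of the ethyl member, at the transition state of the ethyl member, C5-H2 is less advanced than C7-C2. For the hydrazinyl member likewise, C7-C2 is further along than C5-H2 at the transition state of the hydrazinyl member.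

The distances in the ring give the same picture in ångström. The optimised saddle point of the hydrazinyl member has lengths of 1.76 Å for C5-H2 and 1.63 Å for C7-C2 and 1.23 Å for C2-H2 at the transition state of the hydrazinyl member. That of the ethyl member has lengths of 1.73 Å for C5-H2 and 1.69 Å for C7-C2 and 1.25 Å for C2-H2 at the transition state of the ethyl member. The hydrogen stays close to the carbon that gives it up in the other two cases as well, with C2-H2 at 1.23 Å at the transition state of the carbamimidoyl member and C2-H2 at 1.26 Å at the transition state of the iminomethyl (cis) member.

The new carbon-carbon bond ends on the very atom that bears the varied group. Its length can be laid out for all four members, in rising order of the length of C7-C2 at the transition state: the carbamimidoyl member, 1.63 Å, and the hydrazinyl member, 1.63 Å, about the same; the iminomethyl (cis) member, 1.67 Å, and the ethyl member, 1.69 Å, about the same. Does the C7-C2 distance at the transition state go along with the barrier here? Among the four members, in three of the four pairs that differ in both, the lower barrier in electronic energy at B3LYP-D3/TZVP in the gas phase goes with the longer C7-C2 distance at the transition state, in the other one with the shorter; in two further pairs the barrier differs though that distance does not.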